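`CC(C)O[C@H:4]1[CH:3]=[CH:2][O:5]1`

C4 carries an isopropoxy group and one hydrogen, with O5 next to it and C3 on its other side, and C2 and C3 carry one hydrogen each: `CC(C)O[C@H:4]1[CH:3]=[CH:2][O:5]1>>CC(C)O/[CH:4]=[CH:3]/[CH:2]=[O:5]`. The step drawn here, read from left to right, is a four-electron ring opening of a 2H-oxete.

Note to self on the reactant: a four-membered ring holding one oxygen. Its atoms in order are C4, C3, C2 and O5, with a double bond between C3 and C2, and C4 is a stereocentre. The product is an open chain, with an aldehyde at the C2 end and the isopropoxy group on C4 at the other end. The isopropoxy group and C2 are drawn trans across the new double bond. Now the bond changes: O5-C4 breaks, which opens the ring. O5-C2 rises to a double bond, C3-C4 rises to a double bond, and C2-C3 drops to a single bond. C4 is no stereocentre in the product.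

The zero of every barrier is the reactant at its lowest located minimum; a solvent model enters by single points alone, on the geometries optimised in the gas phase; barriers are told in electronic energy, at B3LYP-D3(BJ)/def2-SVP. The barrier of this step is 9.4 kcal/mol in the gas phase, 7.3 kcal/mol in a conductor-like polarizable continuum model of acetonitrile; that makes a shift of -2.1 kcal/mol. Across the 318 steps counted in this class, the shifts centre on a median of -1.7 kcal/mol, with eight of ten inside -2.4 kcal/mol to -0.8 kcal/mol; this step is one of the counted; it lies within that span. Should a further step of the class come up, take 1.7 kcal/mol off its barrier in the gas phase to estimate the one in the conductor-like model of acetonitrile; the margin on that is 0.9 kcal/mol (so far does the span reach from its median); such a margin leaves the continuum model's own error aside; more than half of the median shift is margin here (0.9 kcal/mol of 1.7 kcal/mol): the direction carries to a further step, the size much less so. Taking this step as the case, 9.4 kcal/mol less 1.7 kcal/mol is 7.7 kcal/mol; in the conductor-like model of acetonitrile the calculation finds 7.3 kcal/mol, a distance of 0.4 kcal/mol, inside the margin; the barrier in the gas phase, left as it is, lies 2.1 kcal/mol from the value computed in the conductor-like model of acetonitrile.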